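Each of the two ketenes carries one substituent and one hydrogen atom on its terminal carbon, and that carbon is a reacting atom: in `O=[C:4]=[CH:6]F` C6 bears a fluorine atom, and in `O=[C:5]=[CH:1]C(F)(F)F` C1 bears a trifluoromethyl group. Next to these atoms stand the central ketene carbons, C4 and C5, each doubly bonded to its oxygen atom as well as to C6 or C1. The reaction as drawn is `O=[C:4]=[CH:6]F.O=[C:5]=[CH:1]C(F)(F)F>>O=[C:4]1[C@@H:6](F)[C:5](=O)[C@@H:1]1C(F)(F)F`. The step drawn here, read from left to right, is a [2+2] cycloaddition of two ketenes to a cyclobutane-1,3-dione.

The two ketenes differ at one place alone, the substituent on the terminal carbon, and the drawing pairs them in a definite way. Each new bond joins the central carbon of one ketene to the substituted carbon of the other. C6-C5 forms between the fluorine-bearing carbon and the central carbon of the second ketene, and C4-C1 forms between the trifluoromethyl-bearing carbon and the central carbon of the first. Within the first ketene, C6-C4 drops to a single bond; within the second, C1-C5 drops to a single bond. No bond is drawn as broken outright: the carbon skeleton of each ketene stays connected, and the fluorine atom, the trifluoromethyl group, the hydrogen atoms and the two oxygen atoms all stay on the carbons that held them.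

New in the product is a four-membered carbon ring in which the carbonyl carbons C4 and C5 alternate with C6 and C1. The two substituents thus stand on ring carbons that share no bond, and the drawing fixes the configuration at C6 and at C1.

Counted from the separated molecules: electronic energies, gas phase, geometries from B3LYP-D3(BJ)/def2-SVP throughout. This step's barrier is 17.7 kcal/mol at B3LYP/def2-SVP and 13.3 kcal/mol at B3LYP-D3(BJ)/def2-SVP: it moves by -4.4 kcal/mol. Of its class 99 steps are computed alike: for them that move has a median of -6.1 kcal/mol, and eight of ten lie between -8.0 kcal/mol and -4.8 kcal/mol: this step lies over the upper end of that span. Add the class's median to a barrier at B3LYP/def2-SVP: in eight of ten or more of these steps the sum lay within 1.9 kcal/mol of the barrier at B3LYP-D3(BJ)/def2-SVP; on a next step of the class allow for as much. For this step the sum is 11.6 kcal/mol and the barrier at B3LYP-D3(BJ)/def2-SVP 13.3 kcal/mol: 1.7 kcal/mol apart, within the allowance; that allowance is the span's longer side: a step can lie beyond the nearer end of the span and within the allowance; with nothing added the two barriers lie 4.4 kcal/mol apart; this step is itself among the 99 steps counted.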